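The bonds to be made and broken are read from `[CH3:3][OH:8].CC(C)[N:1]=[CH2:4]>>[CH2:3]=[O:8].CC(C)[NH:1][CH3:4]`: H3-C4 and H8-N1 form, H3-C3 and O8-H8 break. As drawn, from left to right, this step is an uncatalysed transfer of two hydrogens from an alcohol to an imine. The alcohol, `[CH3:3][OH:8]`, is methanol: its one carbon, C3, is joined to the oxygen O8 and to three hydrogens, of which H3 is the one that moves, and O8 bears the hydrogen H8. The two unnamed hydrogens on C3 are spectators in the bond changes, and no other group sits at C3 or O8. The imine, `[CH2:4]=[N:1]C(C)C`, has its double bond between C4 and N1. C4 is a methylene end, with two hydrogens and no substituent. N1 bears no hydrogen as drawn; its remaining bond goes to an isopropyl group, through the carbon that carries that group's two methyl groups and one hydrogen. None of the isopropyl atoms is labelled, and none of its bonds is on the list of changes. Neither molecule carries a formal charge. H8 passes from O8 to N1, and H3 passes from C3 to C4, so each atom of the imine double bond receives one hydrogen from the alcohol. C3-O8 rises to a double bond, and C4-N1 drops to a single bond. The products are `[CH2:3]=[O:8]`, formaldehyde, with C3 bearing two hydrogens and O8 bearing none, and `[CH3:4][NH:1]C(C)C`, a secondary amine, with C4 now a methyl carbon and the former H8 on N1.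

Gas phase, electronic energies, barriers from the separated molecules; the geometries come from B3LYP-D3(BJ)/def2-SVP. At B3LYP-D3(BJ)/def2-SVP this step's barrier is 18.3 kcal/mol, at B3LYP-D3(BJ)/def2-TZVP 24.5 kcal/mol: a move by +6.2 kcal/mol. Among the 50 steps of its class computed alike the median move is +5.7 kcal/mol; between +5.0 kcal/mol and +6.8 kcal/mol lie eight of ten: this step lies inside that span. In eight of ten or more of these steps the class's median, added to the barrier at B3LYP-D3(BJ)/def2-SVP, gave the barrier at B3LYP-D3(BJ)/def2-TZVP to within 1.1 kcal/mol: on a next step of the class computed alike allow for that much. On this step itself 18.3 kcal/mol with the median added gives 24.0 kcal/mol, 0.5 kcal/mol from the 24.5 kcal/mol at B3LYP-D3(BJ)/def2-TZVP: within that allowance; without the median added the miss is 6.2 kcal/mol; this step is one of the 50 steps counted.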